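Start with what sits on the reacting atoms. One molecule is methylketene, `C[CH:2]=[C:6]=O`. C2 carries a methyl group and one hydrogen and is double-bonded to C6, and C6 carries nothing besides C2 and its own oxygen, to which it is also double-bonded. The other molecule is an aromatic aldehyde, `O=[N+]([O-])c1cccc([CH:9]=[O:1])c1`. C9 is the aldehyde carbon, with one hydrogen and the benzene ring on it, and O1 is its carbonyl oxygen. The nitro group stands on that benzene ring, meta to the ring carbon that bears C9, and touches no reacting atom directly.

The whole step as drawn is `C[CH:2]=[C:6]=O.O=[N+]([O-])c1cccc([CH:9]=[O:1])c1>>C[C@H:2]1[C:6](=O)[O:1][C@@H:9]1c1cccc([N+](=O)[O-])c1`. C2-C9 forms, joining the methyl-bearing ketene carbon to the aldehyde carbon. C6-O1 forms, joining the central ketene carbon to the aldehyde oxygen. C2-C6 drops to a single bond, and C9-O1 drops to a single bond. Nothing leaves: every atom of both molecules is still there in the product.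

That product, `C[C@H:2]1[C:6](=O)[O:1][C@@H:9]1c1cccc([N+](=O)[O-])c1`, is a four-membered ring of three carbons and one oxygen. Going round the ring, one meets C2, C6, O1 and C9, and C9 closes back onto C2. C6 keeps its outer oxygen as a carbonyl group, and with O1 beside it this makes the ring a cyclic ester. The methyl group and the hydrogen stay on C2, now next to that carbonyl carbon. The former aldehyde hydrogen and the nitro-bearing benzene ring stay on C9, now next to the ring oxygen, and the nitro group keeps its meta place, outside the four-membered ring. C2 and C9 are both drawn with a defined configuration.

A card of this reaction's class is counted over 40 reactions that we have computed ourselves, each with a path that joins its two ends; each is, as drawn, a [2+2] cycloaddition of a ketene with a carbonyl compound to a beta-lactone; all of them pair a monosubstituted ketene with an aromatic aldehyde; of this reaction the same holds, and the card was counted without it. At ωB97M-V/def2-TZVP//B3LYP-D3(BJ)/def2-SVP in the gas phase, all energies are electronic; a barrier counts from the separated molecules. On the card the middle eight tenths of the barriers run from 12.4 kcal/mol to 24.0 kcal/mol, around a median of 19.0 kcal/mol: that median is the estimate for this reaction. How far such an estimate carries, the members show: left out in turn and given the median of the others, they are missed by 3.7 kcal/mol on the mean; for 30% of them the estimate lies within two kcal/mol. This reaction's barrier from the calculation itself is 23.0 kcal/mol. This barrier lies inside the span in which eight of ten of the card's barriers lie. The estimate came out 4.0 kcal/mol too low, a miss about as large as the card's mean error of 3.7 kcal/mol. At the saddle point, for C2-C9 the card's middle eight tenths run from 2.45 Å to 2.60 Å; the median of all, 2.54 Å, is the estimate; the calculated length, 2.55 Å, lies 0.01 Å from it; for C6-O1 the card's middle eight tenths run from 1.62 Å to 1.78 Å; the median of all, 1.70 Å, is the estimate; the calculated length, 1.64 Å, lies 0.06 Å from it. C2-C9 is the longer of the two forming bonds in the card's estimate and in the calculation alike. The saddle point is central, judged by how far the bond changes have come.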